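`CC(=O)[N-:8]/[N+:2](C)=[N:6]/C.C/[CH:1]=[CH:4]/CC#N`

Two bonds have to be made, N6-C1 and N8-C4, and the double bonds N6-N2 and C1-C4 each drop to a single bond. The reaction as drawn is `CC(=O)[N-:8]/[N+:2](C)=[N:6]/C.C/[CH:1]=[CH:4]/CC#N>>CC(=O)[N:8]1[N:2](C)[N:6](C)[C@@H:1](C)[C@@H:4]1CC#N`.

The step drawn here, read from left to right, is a 1,3-dipolar cycloaddition of an azimine to an alkene.

What is the azimine? In `CC(=O)[N-:8]/[N+:2](C)=[N:6]/C`, three nitrogen atoms form an open chain, N8, N2 and N6. N8 is the end with the formal negative charge and bears an acetyl group. N2, the middle atom, has the formal positive charge and bears a methyl group. N6, the other end, bears a methyl group as well.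

What is the alkene? In `C/[CH:1]=[CH:4]/CC#N`, C1 bears a methyl group and C4 a cyanomethyl group, each carbon with one hydrogen, and these two groups stand trans across the double bond as drawn.

What is new in the product? `CC(=O)[N:8]1[C@@H:4](CC#N)[C@H:1](C)[N:6](C)[N:2]1C` holds a five-membered ring of N8, N2, N6, C1 and C4, with formal charges gone. N8 now bears C4 as well as its acetyl group, N6 bears C1 as well as its methyl group, and C1 and C4 are stereocentres.

B3LYP-D3(BJ)/def2-SVP, gas phase, for energies, geometries and harmonic frequencies alike; in this class two molecules meet at the saddle point, and both barriers count from the separated molecules.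

No vibration is ever at rest; what all of them keep at absolute zero is the zero-point energy, and its change enters the barrier.

With zero-point energy the barrier of this step reads 7.3 kcal/mol, in electronic energy 5.5 kcal/mol: they differ by the correction, +1.8 kcal/mol.

+1.6 kcal/mol is the median correction over 198 of the class's steps, and +1.2 kcal/mol to +2.0 kcal/mol holds four in five of them; the step told here lies inside that range.

On a further step of the class add 1.6 kcal/mol to the electronic barrier and keep a margin of 0.4 kcal/mol: that held in at least four of five counted steps.

The rule's answer for this step is 7.1 kcal/mol, the calculated barrier 7.3 kcal/mol; they part by 0.2 kcal/mol: inside the margin. On the same geometries the more reliable ωB97M-V/def2-TZVP gives this step an electronic barrier of 13.4 kcal/mol.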